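`C[c:4]1[n:3][n:7](C(F)(F)F)[c:1](=O)[o:6]1`

C4-O6 and N7-C1 are the two bonds that have to break in `C[c:4]1[n:3][n:7](C(F)(F)F)[c:1](=O)[o:6]1>>C[C:4]#[N+:3][N-:7]C(F)(F)F.O=[C:1]=[O:6]`. C1-O6 rises to a double bond in the carbon dioxide that leaves, and C4-N3 ends as the triple bond of the open-chain product, with the negative charge drawn on N7 and the positive charge on N3. No new bond joins atoms that were apart: one ring opens and two molecules come out.

The second substrate is `C[c:4]1[n:3][n:7](C[Si](C)(C)C)[c:1](=O)[o:6]1`, the same ring with one thing swapped. It carries a (trimethylsilyl)methyl group on N7 where `C[c:4]1[n:3][n:7](C(F)(F)F)[c:1](=O)[o:6]1` carries a trifluoromethyl group, and the methyl group on C4 stays as it was. The swapped group sits directly on an atom that loses a bond: N7 is one end of N7-C1. C4-O6 does not touch N7, as N3 lies between N7 and C4, and C1 lies between N7 and O6.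

Anyone comparing these two drawings has three things to ask. How high is the barrier for each substrate? What happens at N7-C1, right beside the swapped group? And what happens at C4-O6, across the ring?

Energies come next, and one convention covers them: unless something else is named, an energy here is an electronic energy at ωB97M-V/def2-TZVP on geometries from B3LYP-D3(BJ)/def2-SVP in the gas phase, and a barrier is counted from the reactant at its lowest located minimum. For the pair drawn above, going from the (trimethylsilyl)methyl member to the trifluoromethyl member lowers the barrier in electronic energy above the reactant at its lowest located minimum at ωB97M-V/def2-TZVP//B3LYP-D3(BJ)/def2-SVP in the gas phase by 6.3 kcal/mol, from 60.7 kcal/mol to 54.4 kcal/mol.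

Now to the top of the climb in each substrate. By bond order is meant the Wiberg bond order in the IAO basis, at B3LYP-D3(BJ)/def2-SVP. Start at N7, where the swap was made: N7-C1 at the transition state of the trifluoromethyl member, 1.87 Å, is longer than that bond at the transition state of the (trimethylsilyl)methyl member, 1.66 Å. On the bond-order side, the share of its change in bond order that N7-C1 has made at the transition state of the trifluoromethyl member, 60%, is larger than that at the transition state of the (trimethylsilyl)methyl member, 48%.

Then across the ring to the other breaking bond. C4-O6 at the transition state of the trifluoromethyl member, 2.17 Å, is shorter than that bond at the transition state of the (trimethylsilyl)methyl member, 2.48 Å, and the share of its change in bond order that C4-O6 has made at the transition state of the (trimethylsilyl)methyl member, 90%, is larger than that at the transition state of the trifluoromethyl member, 81%. Setting the two breaking bonds against each other in one molecule, at the transition state of the (trimethylsilyl)methyl member, C4-O6 is further along than N7-C1. Where the top sits along the path is the next thing to ask, and the calculation has the transition state is late in both members.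

Then comes the end of the step, with carbon dioxide gone and the charged open chain left over: the reaction energy in electronic energy between the separate, relaxed molecules of the two sides at ωB97M-V/def2-TZVP//B3LYP-D3(BJ)/def2-SVP in the gas phase for the trifluoromethyl member, 37.8 kcal/mol, is lower than that for the (trimethylsilyl)methyl member, 54.5 kcal/mol. For a second look at the barriers, the barrier in electronic energy above the reactant at its lowest located minimum at B3LYP-D3(BJ)/def2-SVP in the gas phase for the (trimethylsilyl)methyl member, 55.0 kcal/mol, is higher than that for the trifluoromethyl member, 50.2 kcal/mol.

And the N7-C1 distance at the transition state: how does it go with the barrier in this pair?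

In this pair the lower barrier in electronic energy above the reactant at its lowest located minimum at ωB97M-V/def2-TZVP//B3LYP-D3(BJ)/def2-SVP in the gas phase goes with the longer N7-C1 distance at the transition state.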